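Look at the drawn structures, and read them with me: `c1cc(c(cc1F)F)NC(=O)O[C@@H]([C@H:9](n1c(C(C)C)cc(n1)C(C)C)C)C.c1ccc2C(=O)[N:1](C(=O)c2c1)[O:8]>>c1(cc(F)c(NC(O[C@H](C)[C:9](C)n2c(C(C)C)cc(C(C)C)n2)=O)cc1)F.c1c2c(C([N:1](C2=O)[OH:8])=O)ccc1`. On the left you have the substrate, whose C9 carries H9, a methyl group, a nitrogen of the pyrazole ring and the carbon that bears the carbamate oxygen. Beside it stands the phthalimide oxyl, with O8 sitting on N1 of the imide ring. What changes between the two sides? The C9-H9 bond breaks and the H9-O8 bond forms, which leaves a carbon radical at C9 and a hydroxy group on N1.

The reaction is a hydrogen atom transfer to the phthalimide N-oxyl radical.

Now put yourself in the place of somebody who must estimate this step. The forecaster saw the structures, the changing bonds, the method and the questions, but no number. How high should the barrier be? The forecaster reasoned that tertiary substitution and delocalisation into the nitrogen lone pair and the pyrazole ring would weaken C9-H9. It reasoned that the oxygen-hydrogen bond formed in the imide would be only moderately strong. The forecaster judged that several features should raise the barrier. The oxyl radical should be electrophilic, and the pyrazole nitrogen should donate less than an amine nitrogen. The carbamate oxygen should withdraw electron density from C9. The isopropyl group next to the ring nitrogen might hinder the best radical overlap at the saddle point.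

And the geometry? The forecaster pictured a nearly symmetric transfer. It reasoned that a carbon-hydrogen bond is intrinsically longer than an oxygen-hydrogen bond, so C9-H9 should come out the longer of the two.

Now you can open the calculation. Barriers count from the two partners' complex, as gas-phase electronic energy. A neural network potential named OrbMol v2 gave both geometries and energies. The potential was fitted to ωB97M-V with def2-TZVPD. Each electronic energy includes a correction from a small network taught on related steps at the potential's target DFT level.

How high is the climb? This hydrogen transfer has a barrier of 23.2 kcal/mol. The blind guess of 14.0 kcal/mol for the barrier ended up 9.2 kcal/mol too low. Just one starting conformer and arrangement of the partners was followed.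

What separates the two sides? The calculation yields a 13.1 kcal/mol reaction energy between the minima at either end, the products staying together as one complex.

Next, look at the oxyl's nitrogen-oxygen bond, where you read N1-O8 at 1.25 Å at the start of the path, N1-O8 at 1.33 Å in the transition structure and N1-O8 at 1.36 Å at the end of the path.

Take the bond that breaks, and you find C9-H9 of length 1.09 Å at the path's reactant end beside C9-H9 of length 1.31 Å at the transition state. The guess of 1.30 Å for C9-H9 came out 0.01 Å too short.

What about the bond that forms? Here you read H9-O8 at 0.98 Å in the path's last minimum beside an H9-O8 length of 1.23 Å at the saddle. The guess of 1.22 Å for H9-O8 was 0.01 Å too short. Electronic energies hold no zero-point energy, and a hydrogen moves in this step.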